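In `C[CH2:4][OH:3].COCC[CH:1]=[O:9]>>C[CH:4]=[O:3].COCC[CH2:1][OH:9]`, H4-C1 and H3-O9 have to be made, and H4-C4 and O3-H3 have to be broken.

As drawn, from left to right, this step is an uncatalysed transfer of two hydrogens from an alcohol to a carbonyl group.

What does each molecule turn into? Ethanol, `CCO`, becomes acetaldehyde, `CC=O`; the aldehyde `COCCC=O` becomes the alcohol `COCCCO`.

What happens to the two carbon-oxygen bonds? C4-O3 rises to a double bond, and C1-O9 drops to a single bond.

What sits at the reacting atoms? O3 is the hydroxyl oxygen of ethanol, and C4 carries a methyl group besides O3 and H4. C1 is the aldehyde carbon, and it carries O9, a hydrogen of its own and a chain of two methylene groups ending in a methoxy group.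

The structures are the gas-phase ones throughout, and a solvent model is laid on them in single-point calculations; every barrier here is an electronic energy at B3LYP-D3(BJ)/def2-SVP; a barrier is counted from the separated molecules.

This step has a barrier of 23.3 kcal/mol in a conductor-like polarizable continuum model of acetonitrile and one of 22.3 kcal/mol in the SMD (solvation model based on density) continuum model of acetonitrile; that makes a shift of -1.0 kcal/mol.

Taking the 249 counted steps of the class together, the shifts centre on a median of -0.8 kcal/mol, with eight of ten inside -1.0 kcal/mol to -0.5 kcal/mol; this step is one of the counted; it lies at the lower edge of that span.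

Should a further step of the class come up, the barrier in the conductor-like model of acetonitrile less 0.8 kcal/mol serves as the estimate of the one in the SMD model of acetonitrile, in most cases within 0.3 kcal/mol, the farthest that the span runs from its median; that margin is on the change of model alone.

With this step's own numbers the rule reads 23.3 kcal/mol less 0.8 kcal/mol, or 22.5 kcal/mol; in the SMD model of acetonitrile the calculation finds 22.3 kcal/mol, and that leaves 0.2 kcal/mol, inside the margin; the barrier in the conductor-like model of acetonitrile, left as it is, lies 1.0 kcal/mol from the value computed in the SMD model of acetonitrile.

How often such an estimate holds was counted on some computed cases of the class; for further cases it may hold less often.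

On the same geometries the more reliable ωB97M-V/def2-TZVP puts this step's gas-phase barrier 8.3 kcal/mol higher than B3LYP-D3(BJ)/def2-SVP does.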